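In `CC(=O)N(C)c1cccc(-[c:3]2[n:2][s:8][c:7](=O)[o:4]2)c1>>CC(=O)N(C)c1cccc([C:3]#[N+:2][S-:8])c1.O=[C:7]=[O:4]` the bonds to settle are C3-O4 and S8-C7: both break. C3-N2 rises to a triple bond and C7-O4 rises to a double bond. As drawn, from left to right, this step is a loss of carbon dioxide from a 1,3,4-oxathiazol-2-one to a nitrile sulfide.

Start with the reactant, `CC(=O)N(C)c1cccc(-[c:3]2[n:2][s:8][c:7](=O)[o:4]2)c1`. It has two rings joined by a single bond: a benzene ring and a five-membered heterocycle. Walking round the heterocycle, the atoms come as C3, N2, S8, C7, O4, and back to C3. C3 is the ring carbon that carries the aryl group, and it is bonded to N2 and to O4. C7 is the carbonyl carbon: it has an oxygen of its own, doubly bonded and outside the ring, and it is bonded to S8 and to O4. N2 and S8 are bonded to each other, and that nitrogen-sulfur link is present on both sides of the arrow.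

The benzene ring carries a second substituent, an amide nitrogen bearing a methyl group and an acetyl group. One ring carbon stands between the carbon joined to C3 and the carbon joined to that amide nitrogen. The aryl group is the only substituent on C3, N2 and S8 carry none, and C7 has just its carbonyl oxygen.

Now the other side of the arrow. One product, `CC(=O)N(C)c1cccc([C:3]#[N+:2][S-:8])c1`, keeps the whole aryl part with its amide group. Its end runs C3, N2, S8 in a row: C3 is triple-bonded to N2, N2 has a formal positive charge and S8 a formal negative charge. The other product, `O=[C:7]=[O:4]`, is carbon dioxide, built from C7, O4 and the carbonyl oxygen of the heterocycle, with C7 doubly bonded to both oxygens.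

Cutting C3-O4 and S8-C7 splits the heterocycle into two parts: C3, N2 and S8 in one, C7 and O4 in the other. As drawn, no bond forms in this step, and the remaining change is one of bond order at C3-N2 and C7-O4. What share of the change in C3-O4 and S8-C7 has been made at the saddle point, and where does this step stand among its kind?

A bond's progress is the share made of its change in Wiberg bond order from end to end of the path; the energies, electronic, in the gas phase, at B3LYP-D3(BJ)/def2-SVP, count from the minimum at the reactant end of the path. The step has a barrier of 33.7 kcal/mol and a reaction energy of +7.9 kcal/mol. The saddle point in numbers: C3-O4 2.05 Å (bond order 0.27) and S8-C7 2.18 Å (bond order 0.54). On the mean the two breaking bonds have come 61% of their way at the saddle point; the 144 steps of its class computed alike show a median of 62%, eight of ten between 61% and 62%: this step lies at the lower edge of that span, within a point of its end. Cut in two at their median reaction energy, +8.4 kcal/mol, these steps stand so: the less uphill half has its saddle points at a median of 62%, the other half at 62%: within a point of each other: in this class the two halves do not part; this step is of the less uphill half. Its class beside two others computed alike, in the order of their median reaction energies; each gives that median and the median of how far the bonds have come at the saddle points: a 1,3-dipolar cycloaddition of a nitrile oxide to an alkyne, 120 steps: -76.2 kcal/mol, 18%; a [2+2] cycloaddition of a ketene with an alkene to a cyclobutanone, 53 steps: -28.4 kcal/mol, 41%; this step's class, 144 steps: +8.4 kcal/mol, 62%. In 100 of every 100 steps of this step's class the bond that stands in C3-O4's place is further along at the saddle point than the one in S8-C7's, in 0 the other way round; in 0 the two are level or no call can be made; in this step C3-O4 is the further along. On a next step of this step's class allow for one point to either side of the class's median: eight of ten or more of its steps lie within that. With the geometries unchanged, a better level, ωB97M-V/def2-TZVP, gives this step a barrier of 41.3 kcal/mol and a reaction energy of +17.4 kcal/mol. At ωB97M-V/def2-TZVP the median reaction energy for this step's class would be about +17 kcal/mol in place of +8.4 kcal/mol.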